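The bonds to make and break are all in this drawing: `C[C:2](O)=[O:9].C=[C:3]=[CH:4]C>>C=[C:3]1[C:2](C)(O)[O:9][CH:4]1C`. A carbon-carbon bond forms, a carbon-oxygen bond forms, a carbon-carbon double bond becomes a single bond and a carbon-oxygen double bond becomes a single bond: this pattern the step shares with the other members of its class, steps that start from two molecules, all from a public data set, all recomputed alike. In the steps of one class the same bonds change and the same ones share an atom; the members have at most 10 non-hydrogen atoms.

Two bonds form, C2-C3 and O9-C4, and they join the two molecules. C4-C3 drops to a single bond, and C2-O9 drops to a single bond. One partner is acetic acid, `C[C:2](=[O:9])O`. Its carboxyl carbon C2 carries a methyl group and a hydroxyl group, and O9 is its carbonyl oxygen. The other partner is an allene, `C=[C:3]=[CH:4]C`, a chain of four carbons with two double bonds that share C3. C3 is the central allene carbon: it bears no hydrogen, and its second double bond runs to an unlabelled methylene end. C4, its neighbour on the substituted side, bears one hydrogen and one methyl group. Each molecule gives two neighbouring atoms to the new bonds: C2 and O9 from the acid, C3 and C4 from the allene. The product, `C=[C:3]1[CH:4](C)[O:9][C:2]1(C)O`, has a new four-membered ring of three carbons and one oxygen. In it C2 bears the methyl and hydroxyl groups, C4 bears its hydrogen and methyl group, and C3 carries the methylene end as a double bond outside the ring.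

The geometries come from B3LYP-D3(BJ)/def2-SVP; the barriers, electronic energies in the gas phase, count from the separated molecules. This step's barrier is 62.7 kcal/mol at M06-2X/def2-TZVP and 60.4 kcal/mol at ωB97M-V/def2-TZVP: it moves by -2.3 kcal/mol. Over 193 steps of the class, computed alike, that change has a median of -1.5 kcal/mol; its middle eight tenths run from -2.3 kcal/mol to -0.9 kcal/mol: this step lies at the lower edge of that span. For a next step of this class computed alike, add the class's median to its barrier at M06-2X/def2-TZVP and allow 0.8 kcal/mol either way for the barrier at ωB97M-V/def2-TZVP: of the steps counted, eight of ten or more bear that out. Taken as it is, this step's barrier at M06-2X/def2-TZVP misses the one at ωB97M-V/def2-TZVP by 2.3 kcal/mol; with the median added it reads 61.2 kcal/mol and misses by 0.8 kcal/mol: within the allowance. This step belongs to the 193 steps counted.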